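`[CH:4]#[N+:6][NH-:7].CCC[CH:5]=[CH2:3]`

A ring of five reacting atoms at the saddle point, running C4, N6, N7, C5 and C3, is where the bonds change in `[CH:4]#[N+:6][NH-:7].CCC[CH:5]=[CH2:3]>>CCC[C@@H:5]1[NH:7][N:6]=[CH:4][CH2:3]1`. As drawn, from left to right, this step is a 1,3-dipolar cycloaddition of a nitrile imine to an alkene. The nitrile imine `[CH:4]#[N+:6][NH-:7]` is a chain of three heavy atoms. C4 carries one hydrogen and is triply bonded to N6, which has no hydrogen and bears the formal positive charge. N7 is singly bonded to N6, carries one hydrogen and bears the formal negative charge, and the molecule as drawn is neutral overall. The alkene `CCC[CH:5]=[CH2:3]` has its double bond at the end of an unbranched chain of five carbons. C3 is the methylene end, with two hydrogens and no other substituent. C5 carries one hydrogen and the remaining three carbons as a propyl group, and these three carbons take part in no bond change. Two bonds form between the molecules. C4-C3 links the carbon end of the nitrile imine to the methylene end of the alkene, and N7-C5 links the nitrogen end to the carbon that bears the propyl group. In the same step C4-N6 drops to a double bond and C3-C5 drops to a single bond. N6-N7 is drawn as a single bond on both sides of the arrow. No hydrogen moves from one atom to another. The product `CCC[C@@H:5]1[NH:7][N:6]=[CH:4][CH2:3]1` is a ring of three carbon atoms and two nitrogen atoms without formal charges, and its new stereocentre, C5, drawn as one enantiomer, bears the propyl group, one hydrogen and N7. Counted from the separated molecules; in this class two molecules meet at the saddle point; all at B3LYP-D3(BJ)/def2-SVP, geometries and harmonic frequencies too, as ideal gases at 298.15 K and 1 atm each. The Gibbs free energy of activation is the electronic barrier plus the changes in zero-point energy and thermal enthalpy, plus the entropy term, which is minus the temperature times the change in entropy. The barrier goes from 4.7 kcal/mol in electronic energy to 17.4 kcal/mol in free energy: by +12.7 kcal/mol. The entropy term alone comes to +11.9 kcal/mol: at the saddle point two molecules move as one unit, and free motion has turned into vibration. 176 reactions counted for the class: a median correction of +13.2 kcal/mol, four in five between +12.5 kcal/mol and +14.3 kcal/mol; here it lies inside that range. For a further reaction of the class: its electronic barrier plus 13.2 kcal/mol, margin 1.1 kcal/mol: enough in at least four of five counted reactions. For this reaction the sum is 17.9 kcal/mol, the computed barrier 17.4 kcal/mol: a gap of 0.5 kcal/mol, inside the margin.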